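Question: how does the four-membered lactone `C[C@H]1OC(=O)C1(O)O` fall apart into `CC=C(O)O` and `O=C=O`, how high is the barrier, and what does the transition state look like?

The forecaster thought at once of a four-membered ring opening into two unsaturated fragments. That much can be read off the labelled reaction `C[C@H:9]1[O:2][C:3](=O)[C:6]1(O)O>>C[CH:9]=[C:6](O)O.O=[C:3]=[O:2]`. The ring of the reactant consists of C9, O2, C3 and C6. C9 bears a methyl group, C6 bears two hydroxyl groups, and C3 is the carbonyl carbon. C6-C3 breaks and C9-O2 breaks. C3 and O2 leave as part of carbon dioxide, with C3-O2 going from a single to a double bond, while C9 and C6 stay joined and become the two ends of a double bond.

The forecaster reasoned that the two breaking bonds would stretch unequally within one event. It expected the carbon-carbon bond of the ring to stretch furthest, because its loss should let electron density flow toward the carbonyl group. The departing fragment would then already look like carbon dioxide while O2 should still cling to C9. The forecaster concluded that the bond from C9 to O2 would be only partly elongated at the saddle point. For the barrier, the forecaster argued that the two hydroxyl groups should stabilise positive character at C6, and that the methyl group would help weakly. Both effects were expected to bring the barrier somewhat under that of an unsubstituted ring of this kind. With one bond expected to be further gone than the other, the forecaster judged that the transition state would lie midway between the two ends of the path.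

Now the calculation, beginning with geometry. The reacting atoms form a ring of four atoms at the saddle point, which has a single imaginary frequency of 795i cm-1. The ring starts with C6-C3 measuring 1.55 Å at the reactant end of the path, and the optimised saddle point has C6-C3 measuring 1.72 Å at the transition state. On this carbon-carbon distance, the forecast of 2.10 Å for C6-C3 came out 0.38 Å too long. The other breaking bond starts as C9-O2 measuring 1.47 Å at the reactant end of the path and arrives at the saddle point as C9-O2 measuring 2.20 Å at the transition state. The forecast of 1.90 Å for C9-O2 came out 0.30 Å too short.

How far have the bonds come in electronic terms? A convention is needed here: charges are IAO charges and bond orders are Wiberg bond orders in the IAO basis, at B3LYP-D3(BJ)/def2-SVP. By that count, the bond order of C6-C3 at the transition state, 0.60, is larger than that of C9-O2, 0.20. Expressed as progress, C6-C3 stands at 32% of its change in bond order at the transition state, whereas C9-O2 stands at 78% of its change in bond order. The two bonds that remain in the fragments appear as C6-C9 with a bond order of 1.13 and C3-O2 with a bond order of 1.48. The ring oxygen goes from O2 with a charge of -0.36 e at the reactant end of the path to O2 with a charge of -0.51 e at the transition state. Over the whole event, the path has a single stage, and the two breaking bonds have made 55% of their change in bond order on average at the transition state. Regarding the position of the saddle point, the blind forecast that the transition state would be central holds: the transition state is central.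

What remains is the energy, and for it energies are given in electronic energy at M06-2X/def2-TZVP//B3LYP-D3(BJ)/def2-SVP in the gas phase, unless something else is named, and a barrier is counted from the minimum at the reactant end of the path. The two ends of the path are separated by a reaction energy of -18.1 kcal/mol in electronic energy between the minima at the two ends of the path at M06-2X/def2-TZVP//B3LYP-D3(BJ)/def2-SVP in the gas phase. The climb to the saddle point is a barrier in electronic energy above the minimum at the reactant end of the path at M06-2X/def2-TZVP//B3LYP-D3(BJ)/def2-SVP in the gas phase that comes to 43.9 kcal/mol. For this height, the blind forecast of 31.0 kcal/mol for the barrier in electronic energy above the minimum at the reactant end of the path at M06-2X/def2-TZVP//B3LYP-D3(BJ)/def2-SVP in the gas phase came out 12.9 kcal/mol too low.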